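In `C[C@@H:8]1[CH:5]=[C:3](Cl)[O:1]1>>C/[CH:8]=[CH:5]/[C:3](Cl)=[O:1]`, C8 carries a methyl group and a hydrogen, C5 carries a hydrogen, and C3 carries a chlorine. The step drawn here, read from left to right, is a four-electron ring opening of a 2H-oxete. The reactant `C[C@@H:8]1[CH:5]=[C:3](Cl)[O:1]1` is a neutral molecule built on a four-membered ring of O1, C3, C5 and C8. O1 is the one heteroatom of that ring, and it is bonded to both C3 and C8. The ring has one double bond, between C3 and C5, so C3 bears the ring oxygen, the chlorine and the doubly bonded C5, and has no hydrogen. C8 is the saturated carbon of the ring and the one stereocentre drawn in the reactant, with O1, C5, the methyl group and a hydrogen as its four neighbours. The methyl group and the chlorine both stand outside the ring, and the bonds to them are absent from the list of bonds that change: C8 keeps its methyl group and C3 keeps its chlorine. Between reactant and product, O1-C8 breaks, and it is the one bond lost in the drawing. No bond forms between atoms that were unbonded in the reactant. C3-C5 drops to a single bond. The open-chain acid chloride `C/[CH:8]=[CH:5]/[C:3](=[O:1])Cl` is new in two double bonds: O1-C3 rises to a double bond, giving a carbonyl group on C3 beside the chlorine, and C5-C8 rises to a double bond, drawn trans, with the methyl group on C8 and the acid chloride carbon on C5. The product has no stereocentre. B3LYP-D3(BJ)/def2-SVP for energies, geometries and harmonic frequencies alike, an ideal gas at 298.15 K and 1 atm; in this class one molecule passes through the saddle point, and barriers count from the reactant at its lowest located minimum. Added here are the changes in zero-point energy and thermal enthalpy and the entropy term, which is minus the temperature times the change in entropy. A correction of -3.0 kcal/mol leads from 19.4 kcal/mol in electronic energy to 16.4 kcal/mol in free energy. The entropy term alone comes to -1.3 kcal/mol: a single molecule keeps its translation and nearly all its rotation on the way to the saddle point. In the 212 reactions counted for this class the median correction is -1.9 kcal/mol, four in five from -2.6 kcal/mol to -1.0 kcal/mol; here it lies under that range. What to try on a further reaction of the class: take off 1.9 kcal/mol, allow a margin of 0.9 kcal/mol; at least four cases in five stayed inside that. Here: 19.4 kcal/mol less 1.9 kcal/mol leaves 17.5 kcal/mol, against 16.4 kcal/mol computed: 1.1 kcal/mol apart, outside the margin.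

How often such an estimate holds was counted on some computed cases of the class; for further cases it may hold less often.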